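In `N#CC[C:3]#[N+:7][S-:6].C[C:8](C)=[N:5]C(F)(F)F>>C[C:8]1(C)[S:6][N:7]=[C:3](CC#N)[N:5]1C(F)(F)F`, two bonds have to be made, C3-N5 and S6-C8, while C3-N7 and N5-C8 each have to lose one unit of bond order. The step drawn here, read from left to right, is a 1,3-dipolar cycloaddition of a nitrile sulfide to an imine. The nitrile sulfide `N#CC[C:3]#[N+:7][S-:6]` is drawn with a triple bond between C3 and N7, a formal positive charge on N7 and a formal negative charge on the terminal atom S6. A cyanomethyl group stands on C3. The imine `C[C:8](C)=[N:5]C(F)(F)F` has its double bond between C8 and N5; C8 carries two methyl groups, and N5 carries a trifluoromethyl group. The new bond C3-N5 joins the carbon end of the nitrile sulfide to the imine nitrogen, and the new bond S6-C8 joins the sulfur end to the imine carbon. On the product side, C3-N7 is a double bond and N5-C8 has dropped to a single bond. The product `C[C:8]1(C)[S:6][N:7]=[C:3](CC#N)[N:5]1C(F)(F)F` is one molecule with a five-membered ring. Three of its ring atoms, C3, N7 and S6, come from the nitrile sulfide, and the other two, C8 and N5, come from the imine. The product is drawn with no formal charges: those on N7 and S6 are gone. The class is one in which two molecules become one; each reaction energy is the difference between the separate, relaxed molecules of the two sides: what the product side has, less what the reactant side has; everything here is at B3LYP-D3(BJ)/def2-SVP in the gas phase, the geometries and harmonic frequencies too; each species counts as an ideal gas at 1 atm, 298.15 K. For this step the calculation gives a reaction energy of -43.3 kcal/mol in electronic energy and of -24.5 kcal/mol in free energy: its correction is +18.8 kcal/mol. By itself the entropy term is +16.3 kcal/mol: of two molecules' translation and rotation only one molecule's is left in the product; the rest of the correction, +2.5 kcal/mol, is zero-point energy and thermal enthalpy. Over all 22,021 computed steps in which two molecules become one, whatever their class, none larger than 28 non-hydrogen atoms, the median correction is +18.1 kcal/mol, four in five from +16.1 kcal/mol to +19.7 kcal/mol; so a step of no known class is estimated by its electronic reaction energy plus 18.1 kcal/mol, with 2.0 kcal/mol as the margin. That margin comes from the classes counted, most of them cycloadditions, and does not hold for every class: many steps that join two molecules add only about 15 kcal/mol. Set apart as this class, 69 counted steps show a median correction of +17.5 kcal/mol, with +15.9 kcal/mol to +18.8 kcal/mol for four in five; the step told here stands at the upper end of that range. To estimate the reaction energy in free energy of a further step of this class, add 17.5 kcal/mol to its electronic reaction energy and allow 1.6 kcal/mol (how far that range reaches from its median); the margins told here describe the correction's spread, not the reaction energy's accuracy. On this step the coarser rule gives -25.2 kcal/mol against -24.5 kcal/mol computed: 0.7 kcal/mol apart, inside the coarser rule's margin of 2.0 kcal/mol. With the class known, -43.3 kcal/mol plus 17.5 kcal/mol comes to -25.8 kcal/mol, which leaves 1.3 kcal/mol to the computed -24.5 kcal/mol, inside the class's margin of 1.6 kcal/mol; the nearer estimate is the coarser one.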